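The 4-chlorophenyl member: `O=C1CC[N+:9](=[CH2:3])[N-:5]1.Clc1ccc([C:7]#[CH:1])cc1>>O=C1CC[N:9]2[CH2:3][CH:1]=[C:7](c3ccc(Cl)cc3)[N:5]12`

The pentafluorophenyl member: `O=C1CC[N+:9](=[CH2:3])[N-:5]1.Fc1c(F)c(F)c([C:7]#[CH:1])c(F)c1F>>O=C1CC[N:9]2[CH2:3][CH:1]=[C:7](c3c(F)c(F)c(F)c(F)c3F)[N:5]12`

As drawn, from left to right, either reaction is a 1,3-dipolar cycloaddition of an azomethine imine to an alkyne.

Same in both: the azomethine imine partner, a five-membered ring of N5, N9, two methylene carbons and a carbonyl carbon. N9 carries the formal plus charge and a double bond out of the ring to the methylene end C3. N5 carries the formal minus charge and sits between N9 and the carbonyl carbon. The other partner is a terminal alkyne in both: C1 holds the hydrogen, C7 holds the aryl ring, and C1-C7 is the triple bond.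

The bond changes are shared as well. Two bonds form, C3-C1 and N5-C7. C3-N9 drops to a single bond, C1-C7 ends up as a double bond, and nothing breaks outright as drawn.

The one change is the group on C7, and that carbon is itself a reacting atom, the one that gains a bond to N5. In the 4-chlorophenyl member the group is a benzene ring with one chlorine, on the ring carbon opposite the attachment to C7. In the pentafluorophenyl member, fluorine stands on all five remaining ring carbons.

Each product is neutral and bicyclic: the old ring stays, and a new five-membered ring of N9, C3, C1, C7 and N5 shares the nitrogen-nitrogen bond with it. C7 keeps its aryl group and stands next to N5.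

One set of geometries, from B3LYP-D3(BJ)/def2-SVP, serves both levels; for either member a barrier is the height above the separated molecules; no lower barrier is named where the two lie within 1.0 kcal/mol; the kind of energy and the medium stay the same throughout: electronic energy, in the gas phase.

The barriers at M06-2X/def2-TZVP are 10.1 kcal/mol for the 4-chlorophenyl member and 5.9 kcal/mol for the pentafluorophenyl member: the pentafluorophenyl member has the lower barrier, by 4.2 kcal/mol.

At ωB97M-V/def2-TZVP one finds a barrier of 8.9 kcal/mol for the 4-chlorophenyl member and of 4.8 kcal/mol for the pentafluorophenyl member; between the two lies a gap of 4.1 kcal/mol, the pentafluorophenyl member being the lower.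

The barriers move by -1.2 kcal/mol for the 4-chlorophenyl member and by -1.1 kcal/mol for the pentafluorophenyl member between M06-2X/def2-TZVP and ωB97M-V/def2-TZVP; the gap between the two, counted as the pentafluorophenyl member's barrier less the 4-chlorophenyl member's, changes from -4.2 kcal/mol to -4.1 kcal/mol, by 0.1 kcal/mol.

Taking the counted pairs of the class together, 259 pairs of 252 reactions, a barrier's move has a median size of 1.0 kcal/mol, a gap's move one of 0.2 kcal/mol, and eight of ten gaps move by no more than 0.4 kcal/mol; 197 of the pairs have a gap that is called at M06-2X/def2-TZVP: at ωB97M-V/def2-TZVP the order is kept in 196 of these, turned round in none and too close to call in 1; this pair is among those counted.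

When a further pair of the class is taken up, the gap at M06-2X/def2-TZVP stands for the gap at ωB97M-V/def2-TZVP, give or take 0.4 kcal/mol in eight cases of ten; a barrier by itself moves by 1.0 kcal/mol in the median, at least twice as far as a gap (0.2 kcal/mol); how true either level is lies outside these numbers.

The gap of this pair moves by 0.1 kcal/mol, which lies within the 0.4 kcal/mol that covers eight cases of ten; the pair's order holds: the pentafluorophenyl member has the lower barrier at M06-2X/def2-TZVP and at ωB97M-V/def2-TZVP.

How often such an estimate holds was counted on some computed cases of the class; for further cases it may hold less often.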